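At the reactant end of the path, before any bond has started to change, the whole step lies in one neutral molecule, and the reaction as drawn is `O=[N+]([O-])c1ccc(-c2cccc(-[c:3]3[o:4][c:1](=O)[s:6][n:8]3)c2)cc1>>O=[C:1]=[O:4].O=[N+]([O-])c1ccc(-c2cccc([C:3]#[N+:8][S-:6])c2)cc1`. The step drawn here, read from left to right, is a loss of carbon dioxide from a 1,3,4-oxathiazol-2-one to a nitrile sulfide. The reactant is built around a five-membered heterocycle holding one oxygen, one sulfur, one nitrogen and two carbons. In that ring, C3 is bonded to O4 and to N8, and C1 is bonded to O4 and to S6. The sulfur and the nitrogen are bonded to each other, which closes the ring. C1 is a carbonyl carbon: besides its two ring bonds it carries an exocyclic oxygen by a double bond. C3 is the one ring atom with a carbon substituent, a phenyl ring. That phenyl ring carries, meta to C3, a second phenyl ring, and this second ring has a nitro group para to the link between the two rings. N8 and S6 carry no substituent, and O4 has only its two ring bonds. Two bonds break in this step: C3-O4 and S6-C1. The ring opens at these two places, and the five ring atoms part into two fragments. One fragment contains C1, O4 and the exocyclic oxygen. C1-O4 rises to a double bond, so this fragment is the linear molecule of carbon dioxide, with C1 at its centre. The other fragment contains C3, N8 and S6 in an open chain, with the sulfur and the nitrogen still bonded to each other. C3-N8 is drawn there as a triple bond. N8 bears a positive formal charge and S6 a negative one, so the chain is neutral overall. The biaryl group stays on C3 throughout, and the nitro group at its far end is drawn the same on both sides of the reaction.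

How far a bond has come means the share that it has made of its change in Wiberg bond order between the path's two ends; energies are electronic, at B3LYP-D3(BJ)/def2-SVP, in the gas phase, counted from the minimum at the reactant end of the path. 34.2 kcal/mol up to the saddle point, +8.5 kcal/mol from end to end of the path. The saddle point in numbers: C3-O4 2.05 Å (bond order 0.27) and S6-C1 2.20 Å (bond order 0.52). On the mean the two breaking bonds have come 62% of their way at the saddle point; the 44 steps of its class computed alike show a median of 62%, eight of ten between 61% and 63%: this step lies at that median. These steps split at their median reaction energy, +8.6 kcal/mol: the less uphill half has its saddle points at a median of 62%, the other half at 62%: within a point of each other: in this class the two halves do not part; this step is of the less uphill half. Three classes computed alike, in the order of their median reaction energies, each with that median and with the median of how far the bonds have come at its saddle points: a 1,3-dipolar cycloaddition of an azomethine ylide to an alkene, 258 steps: -43.0 kcal/mol, 27%; a retro-Diels-Alder loss of an alkene from a bicyclooctadiene to an arene, 43 steps: -10.3 kcal/mol, 50%; this step's class, 44 steps: +8.6 kcal/mol, 62%. Of every 100 steps of this step's class 100 have the bond in C3-O4's place further along at the saddle point, 0 the one in S6-C1's place, and in 0 the two are level or no call can be made; in this step C3-O4 is the further along. Within one point of the median of this step's class: there lie eight of ten or more of its steps, and so much a next step of the class has to allow for. On the same geometries the more reliable ωB97M-V/def2-TZVP gives this step a barrier of 41.9 kcal/mol and a reaction energy of +17.7 kcal/mol. At ωB97M-V/def2-TZVP the median reaction energy for this step's class would be about +18 kcal/mol in place of +8.6 kcal/mol. At ωB97M-V/def2-TZVP the median reaction energy for the 1,3-dipolar cycloaddition of an azomethine ylide to an alkene would be about -52 kcal/mol in place of -43.0 kcal/mol.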